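The forecaster had the drawn structures, the list of bonds that change, and the question. It had no number from the calculation: no energy, no length, no bond order.

What the drawing shows is this. The starting material is `C[C@@H:6]([CH:8]=O)[C:1](=O)[NH2:7]`, a small chain in which C6 carries a methyl group, an aldehyde carbon C8 and an amide carbon C1. The amide nitrogen N7 sits on C1. The products are `C[CH:6]=[C:1]=O` and `O=[CH:8][NH2:7]`. To get from one side to the other, N7-C8 forms, C6-C8 breaks and C1-N7 breaks. In the drawn product C6-C1 rises to a double bond. No hydrogen changes its place. The nitrogen leaves one carbonyl carbon for the other, and the molecule comes apart into two pieces. The reacting atoms N7, C1, C6 and C8 form a ring of four atoms at the transition state.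

From this the forecaster reasoned that a four-centre rearrangement with a carbon-carbon cleavage built into it should be costly. It thought that two things might ease the cost. The nitrogen lone pair could add to the aldehyde carbon while the other bonds let go, and both fragments should leave as stable closed-shell molecules. The forecaster judged that breaking the amide bond and the carbon-carbon bond at once would be only partly paid for by the new bond to nitrogen. Its number for the barrier was expected to reflect that balance.

On the geometry, the forecaster argued that attack of nitrogen on the aldehyde should be the easiest motion. The new N7-C8 bond was expected to be fairly well developed at the saddle point. The amide bond C1-N7 was expected to be stretched a good deal yet still present. With the bond changes roughly midway and the cumulene only partly made, the forecaster concluded that the transition state should lie in the middle of the path.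

Now to the optimised saddle point, beginning with the new bond. The nitrogen and the aldehyde carbon end up with an N7-C8 distance of 1.36 Å at the product end of the path in the separated amide product, and on the way there the computed structure has an N7-C8 distance of 1.63 Å at the transition state. For this length, the forecast of 1.70 Å for N7-C8 came out 0.07 Å too long, which counts as a hit.

The amide bond comes next. It starts with a C1-N7 distance of 1.36 Å at the reactant end of the path, and the saddle point shows a C1-N7 distance of 1.56 Å at the transition state. The forecast of 1.85 Å for C1-N7 came out 0.29 Å too long.

The third bond of the ring is the carbon-carbon bond to the aldehyde, for which the geometries show a C6-C8 distance of 1.52 Å at the reactant end of the path and then a C6-C8 distance of 2.14 Å at the transition state.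

Lengths tell one side of the matter, and bond orders tell the other. A word on definitions: the charges are IAO charges and the bond orders are of Wiberg's kind, in the IAO basis, at B3LYP-D3(BJ)/def2-SVP. By that measure the bond order of C1-N7 at the transition state, 0.76, is larger than that of C6-C8, 0.39. The forming bond appears as N7-C8 with a bond order of 0.69 at the transition state, and the ketene bond in the making as C6-C1 with a bond order of 1.24. Counted as progress, N7-C8 has covered 56% of the way to its product bond order, and C6-C8 has covered 60% of the way to its product bond order. For the amide bond, C1-N7 has covered 39% of the way to its product bond order. Over the whole set, the three forming and breaking bonds have made 52% of their change in bond order on average. As to where the saddle point lies on the path, the blind forecast that the transition state would be central holds: this is a central transition state.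

What remains is the price. On the convention, barriers are counted from the minimum at the reactant end of the path; unless something else is named they are given in electronic energy, in the gas phase, at ωB97M-V/def2-TZVP//B3LYP-D3(BJ)/def2-SVP. The fragmentation itself comes with a 24.3 kcal/mol reaction energy in electronic energy between the minima at the two ends of the path at ωB97M-V/def2-TZVP//B3LYP-D3(BJ)/def2-SVP in the gas phase. The climb to the four-membered saddle point is a barrier in electronic energy above the minimum at the reactant end of the path at ωB97M-V/def2-TZVP//B3LYP-D3(BJ)/def2-SVP in the gas phase that comes to 62.1 kcal/mol. Against that figure, the blind forecast of 48.0 kcal/mol for the barrier in electronic energy above the minimum at the reactant end of the path at ωB97M-V/def2-TZVP//B3LYP-D3(BJ)/def2-SVP in the gas phase came out 14.1 kcal/mol too low.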